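`c1ccc(-c2cccc[n:7]2)cc1.C[C:8](=[O:2])[O:1][OH:9]`

Let us look at the board before we touch any energy. On one side stands a pyridine ring whose nitrogen, N7, carries no substituent, and on the ring carbon next to N7 sits a phenyl group. The partner has a methyl group on C8; C8 carries a double bond to O2 and a single bond to O1, and O1 is joined to O9, which bears H9. Here is the step as we draw it: `c1ccc(-c2cccc[n:7]2)cc1.C[C:8](=[O:2])[O:1][OH:9]>>c1ccc(-c2cccc[n+:7]2[O-:9])cc1.C[C:8]([OH:2])=[O:1]`. As drawn, from left to right, this step is an oxidation of a pyridine at nitrogen to its N-oxide by a peracid.

Reading across the arrow, N7-O9 forms and O9-O1 breaks. O9-H9 breaks as well, H9-O2 forms, O1-C8 rises to a double bond and C8-O2 drops to a single bond. The saddle point and the minima on both sides are optimised at B3LYP-D3(BJ)/def2-SVP in the gas phase. Every other level on our list is a single point on those geometries. What does each of those levels do to the barrier? How high does the barrier stand at each of them? And what becomes of the reaction energy?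

Before any number reaches the board, we fix one convention: barriers are counted from the separated molecules; unless something else is named they are given in electronic energy, in the gas phase, at B3LYP-D3(BJ)/def2-SVP. We begin with the dispersion term, which has a line of its own: at B3LYP-D3(BJ)/def2-SVP, in electronic energy, the D3(BJ) dispersion term lowers the barrier, counted from the separated molecules, by 4.9 kcal/mol. Now we take the other names on our list, one at a time. With B3LYP-D3(BJ)/def2-SVP as the reference, M06-2X/6-311+G(d,p)//B3LYP-D3(BJ)/def2-SVP gives a barrier, counted from the separated molecules, that is 12.2 kcal/mol higher, in electronic energy in the gas phase. We write the next line beneath it: with B3LYP-D3(BJ)/def2-SVP as the reference, PBE0-D3(BJ)/def2-TZVP//B3LYP-D3(BJ)/def2-SVP gives a barrier, counted from the separated molecules, that is 6.3 kcal/mol higher, in electronic energy in the gas phase. Two names remain, and we take them in turn. With B3LYP-D3(BJ)/def2-SVP as the reference, ωB97M-V/def2-TZVP//B3LYP-D3(BJ)/def2-SVP gives a barrier, counted from the separated molecules, that is 11.0 kcal/mol higher, in electronic energy in the gas phase. On the final line of this list, with B3LYP-D3(BJ)/def2-SVP as the reference, ωB97X-D/def2-SVP//B3LYP-D3(BJ)/def2-SVP gives a barrier, counted from the separated molecules, that is 8.9 kcal/mol higher, in electronic energy in the gas phase.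

Those are the shifts, so what about the barriers themselves? We keep the same sequence of levels, with the reference at the head: on the geometries optimised at B3LYP-D3(BJ)/def2-SVP, the saddle point's and those of the minima on both sides, the barrier in electronic energy above the separated molecules in the gas phase comes to 11.5 kcal/mol at B3LYP-D3(BJ)/def2-SVP, 16.4 kcal/mol at B3LYP/def2-SVP, 23.7 kcal/mol at M06-2X/6-311+G(d,p), 17.8 kcal/mol at PBE0-D3(BJ)/def2-TZVP, 22.5 kcal/mol at ωB97M-V/def2-TZVP and 20.4 kcal/mol at ωB97X-D/def2-SVP.

Now the reaction energies, in that same sequence. The calculation gives a reaction energy of -23.6 kcal/mol in electronic energy between the separate, relaxed molecules of the two sides at B3LYP-D3(BJ)/def2-SVP in the gas phase. Beside it on the board stands a reaction energy of -22.7 kcal/mol in electronic energy between the separate, relaxed molecules of the two sides at B3LYP/def2-SVP//B3LYP-D3(BJ)/def2-SVP in the gas phase. On the next line we write a reaction energy of -23.1 kcal/mol in electronic energy between the separate, relaxed molecules of the two sides at M06-2X/6-311+G(d,p)//B3LYP-D3(BJ)/def2-SVP in the gas phase, and beneath it a reaction energy of -23.9 kcal/mol in electronic energy between the separate, relaxed molecules of the two sides at PBE0-D3(BJ)/def2-TZVP//B3LYP-D3(BJ)/def2-SVP in the gas phase. The two names that remain carry a reaction energy of -19.8 kcal/mol in electronic energy between the separate, relaxed molecules of the two sides at ωB97M-V/def2-TZVP//B3LYP-D3(BJ)/def2-SVP in the gas phase and a reaction energy of -23.7 kcal/mol in electronic energy between the separate, relaxed molecules of the two sides at ωB97X-D/def2-SVP//B3LYP-D3(BJ)/def2-SVP in the gas phase.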